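`CC(C)C[CH2:5][N:7]1[CH2:2][CH2:6][CH2:1][C@H:4]([CH2:8]n2c(CN(C)[C@H]3CCCc4cccnc43)nc3ccccc32)[CH2:3]1`

Start at the branched alkyl end of the drawing. That chain runs through C5 to N7, the nitrogen of a saturated ring whose other members are C2, C6, C1, C4 and C3, with C3 bonded back to N7. At C4 hangs C8, a methylene bonded to a ring nitrogen of a benzimidazole. The carbon between the benzimidazole nitrogens carries a further methylene, which leads to a tertiary amine bearing a methyl group and a tetrahydroquinoline unit. All of that is passenger; the moving part is the ring C2-C6-C1-C4-C3-N7. The motion is a piperidine ring leaving its chair. The chair is the one in which C8 on C4 is axial and C5 on N7 is equatorial. The path starts from this chair, which need not be the lower one. Coordinates and energies were obtained with OrbMol v2, which is a neural network potential.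

The forecaster first read the start as a chair with the long alkyl chain on nitrogen equatorial, out of the way, and the nitrogen lone pair axial. The axial benzimidazolylmethyl group had only a hydrogen on C6 and that lone pair as syn-axial partners, so the forecaster judged the starting strain modest, less than in an equivalent cyclohexane, and took this chair for a true minimum slightly above the best chair. Starting from a plain ring with a single nitrogen, the forecaster reasoned that the shorter carbon–nitrogen bonds and the easier torsions around nitrogen would lower both the barrier and the twist-boat a little. The axial group would lower them slightly further, since it would splay outward toward a pseudo-equatorial position on the way to the twist-boat and relieve its contact with the C6 hydrogen. Against this, the forecaster weighed an attraction in the gas-phase chair from the aromatic group folding over the ring, a contact partly lost on twisting. C5 was taken to stay pseudo-equatorial and contribute little, though nitrogen might flatten slightly to ease the passage. The final call put both the barrier and the twist-boat a little below the values for the plain ring.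

How far does the ring climb on its way out of the chair? Barriers count from the starting minimum, in gas-phase electronic energy. The calculation returns a climb of 10.4 kcal/mol to the saddle point. The path started from a single initial conformer. The guess for the barrier, 9.8 kcal/mol, proved 0.6 kcal/mol too low. A chair lies at the start and a twist-boat at the end. The end lies 5.4 kcal/mol above the start. For the end minus the start the guess came to 4.6 kcal/mol, 0.8 kcal/mol too low. From the twist-boat, the path faces a barrier of 5.0 kcal/mol for the way back. The potential was built to copy ωB97M-V with def2-TZVPD. The total pucker of the ring reads 0.60 Å at the transition state, against 0.58 Å in the chair and 0.80 Å in the twist-boat. At the transition state the sum of the three bond angles at N7 comes to 331°; it is about 335° in the chair and about 335° in the twist-boat. This is the first leg of a ring inversion; the way on to the other chair was not computed.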